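Which bonds have to be made and broken in this step, `C/[N+:9]([CH2-:1])=[CH:2]/C#N.N#CC[CH:5]=[CH2:8]>>C[N:9]1[CH2:1][C@@H:5](CC#N)[CH2:8][C@H:2]1C#N`, and what do its structures show?

The two bonds to be made are C2-C8 and C1-C5, and of the links between atoms, none breaks outright.

As drawn, from left to right, this step is a 1,3-dipolar cycloaddition of an azomethine ylide to an alkene.

On the left side stand two molecules. The azomethine ylide is an open chain of three heavy atoms at its reacting end, C1, N9 and C2. C1 is a methylene carbon with a formal negative charge, N9 bears the formal positive charge and a methyl group, and C2 is tied to N9 by a double bond and bears a cyano group and one hydrogen. The second molecule is an alkene with its double bond at C8-C5: C8 is a methylene end, and C5 carries one hydrogen and a cyanomethyl group.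

On the right side stands one neutral molecule, a ring of five atoms in the sequence N9, C1, C5, C8, C2. C8 lies between the ring atoms that bear the cyano group and the cyanomethyl group. C8-C5 drops to a single bond, and the double bond of the ylide is drawn as a single bond in the ring. The product is drawn with two stereocentres, C2 and C5.

The level is B3LYP-D3(BJ)/def2-SVP in the gas phase, for geometries and harmonic frequencies too; throughout this class two molecules become one; both reaction energies are taken between the separate, relaxed molecules of the two sides, the reactant side's energy being taken off the product side's; free energies are for ideal gases at 298.15 K, each species at 1 atm.

This step's reaction energy: -58.6 kcal/mol in electronic energy, -39.2 kcal/mol in free energy; the correction is +19.4 kcal/mol.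

Two molecules end as one, so free motion has turned into vibration: the entropy term alone comes to +15.3 kcal/mol; beside the entropy term stands +4.1 kcal/mol of zero-point energy and thermal enthalpy.

Taking every class together, over 22,021 computed steps in which two molecules become one, none larger than 28 non-hydrogen atoms, the corrections centre on a median of +18.1 kcal/mol, with four in five between +16.1 kcal/mol and +19.7 kcal/mol; a step of an unknown class can go by this: add 18.1 kcal/mol to its electronic reaction energy, give or take 2.0 kcal/mol. That margin comes from the classes counted, most of them cycloadditions, and does not hold for every class: many steps that join two molecules add only about 15 kcal/mol.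

In this one class 449 steps are counted: median correction +18.7 kcal/mol, four fifths of them between +17.6 kcal/mol and +19.7 kcal/mol; the step told here stands inside that range.

The reaction energy in free energy of a further step of this class is estimated by its electronic reaction energy plus 18.7 kcal/mol, the margin being 1.1 kcal/mol, as far as that range reaches from the median; a margin here is on the correction alone, not on the reaction energy's own accuracy.

This step by the coarser rule: -40.5 kcal/mol, against -39.2 kcal/mol from the calculation, a gap of 1.3 kcal/mol, inside that rule's margin of 2.0 kcal/mol.

The class's rule, worked likewise: -58.6 kcal/mol plus 18.7 kcal/mol gives -39.9 kcal/mol, 0.7 kcal/mol from the computed -39.2 kcal/mol, inside the class's margin of 1.1 kcal/mol; here the class's rule comes nearer.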